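I start with the drawing: `O=[N+]([O-])c1ccc([N:5]=[N+:6]=[N-:1])cc1.FC(F)(F)C[C:3]#[CH:2]>>O=[N+]([O-])c1ccc(-[n:5]2[n:6][n:1][c:3](CC(F)(F)F)[cH:2]2)cc1`. N5 carries the benzene ring, and that ring has a nitro group at the position opposite N5. N6 is the middle nitrogen. N1 is the end nitrogen, with no group on it. On the alkyne, C2 is the terminal carbon and bears one hydrogen. C3 bears a methylene group, and that methylene bears the trifluoromethyl group. Two bonds form: N5-C2 and N1-C3. N5, N6, N1, C3 and C2 then make up a five-membered ring in the product. As drawn, from left to right, this step is a 1,3-dipolar cycloaddition of an azide to an alkyne.

Now I turn to the calculation. I fix the structures: the saddle point and the minima on both sides were optimised at B3LYP-D3(BJ)/def2-SVP, in the gas phase. Every other level here is a single point on those structures. Two questions are open. How high is the barrier at the level of the optimisation? How far does that number differ at each other level?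

I take the home level now. Unless something else is named, barriers are counted from the separated molecules and given in electronic energy, in the gas phase, at B3LYP-D3(BJ)/def2-SVP. For the climb to the saddle point, the calculation has a 13.5 kcal/mol barrier above the separated molecules, in electronic energy at B3LYP-D3(BJ)/def2-SVP in the gas phase. For the step as a whole, I note a reaction energy that comes to -72.3 kcal/mol between the separate, relaxed molecules of the two sides, in electronic energy at B3LYP-D3(BJ)/def2-SVP in the gas phase.

That is my reference. I go through the other levels one at a time, and I begin with the one that changes the basis set alone. The single point there gives a 12.2 kcal/mol barrier above the separated molecules, in electronic energy at B3LYP-D3(BJ)/6-31G(d)//B3LYP-D3(BJ)/def2-SVP in the gas phase. For the step as a whole, it gives a reaction energy that comes to -74.2 kcal/mol between the separate, relaxed molecules of the two sides, in electronic energy at B3LYP-D3(BJ)/6-31G(d)//B3LYP-D3(BJ)/def2-SVP in the gas phase. In electronic energy in the gas phase, the change from B3LYP-D3(BJ)/def2-SVP to B3LYP-D3(BJ)/6-31G(d)//B3LYP-D3(BJ)/def2-SVP lowers the barrier, counted from the separated molecules, by 1.3 kcal/mol.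

Two levels remain, each with another functional and another basis set. I take them in turn. The next single point gives a 19.1 kcal/mol barrier above the separated molecules, in electronic energy at ωB97X-D/6-311+G(d,p)//B3LYP-D3(BJ)/def2-SVP in the gas phase. Its figure for the step as a whole is a reaction energy that comes to -73.3 kcal/mol between the separate, relaxed molecules of the two sides, in electronic energy at ωB97X-D/6-311+G(d,p)//B3LYP-D3(BJ)/def2-SVP in the gas phase. In electronic energy in the gas phase, the change from B3LYP-D3(BJ)/def2-SVP to ωB97X-D/6-311+G(d,p)//B3LYP-D3(BJ)/def2-SVP raises the barrier, counted from the separated molecules, by 5.6 kcal/mol.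

One level is left. This last single point gives a 19.5 kcal/mol barrier above the separated molecules, in electronic energy at ωB97M-V/def2-TZVP//B3LYP-D3(BJ)/def2-SVP in the gas phase. Its figure for the step as a whole is a reaction energy that comes to -72.3 kcal/mol between the separate, relaxed molecules of the two sides, in electronic energy at ωB97M-V/def2-TZVP//B3LYP-D3(BJ)/def2-SVP in the gas phase. In electronic energy in the gas phase, the change from B3LYP-D3(BJ)/def2-SVP to ωB97M-V/def2-TZVP//B3LYP-D3(BJ)/def2-SVP raises the barrier, counted from the separated molecules, by 6.0 kcal/mol.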